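`C/[CH:7]=[CH:4]/[CH:8]=[CH:9]/c1ccccc1.FC[CH:3]=[O:5]`

The ring of atoms in which the bonds change has six members at the saddle point, C7, C4, C8, C9, C3 and O5, and the step behind it is `C/[CH:7]=[CH:4]/[CH:8]=[CH:9]/c1ccccc1.FC[CH:3]=[O:5]>>C[C@@H:7]1[CH:4]=[CH:8][C@H:9](c2ccccc2)[C@H:3](CF)[O:5]1`. The step drawn here, read from left to right, is a hetero-Diels-Alder reaction of a diene with a heterodienophile.

Reading the drawing: C7 carries the methyl group, C9 carries the phenyl group, and C3 carries the fluoromethyl group and is doubly bonded to O5. C7 and C4 share a double bond, and so do C8 and C9. The new bond C9-C3 forms and the new bond C7-O5 forms. C8-C4 rises to a double bond. C9-C8 drops to a single bond, C4-C7 drops to a single bond, and C3-O5 drops to a single bond. The transition state is endo.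

The saddle point and the minima on both sides were optimised at B3LYP-D3(BJ)/def2-SVP in gas phase, and every other level in these notes is a single point on those geometries. Open questions for later: what does each change of level do to the barrier? How high is the barrier at each level? What reaction energy goes with each level? For these notes, unless the sentence names something else, read every energy as electronic energy at B3LYP-D3(BJ)/def2-SVP in the gas phase and every barrier as measured from the separated molecules.

Shifts come before the barriers themselves. First change to look at: the basis set alone. From B3LYP-D3(BJ)/def2-SVP to B3LYP-D3(BJ)/def2-TZVP//B3LYP-D3(BJ)/def2-SVP the barrier, counted from the separated molecules, rises by 5.3 kcal/mol; both barriers are in electronic energy in the gas phase. Now a new functional, with two basis sets to take in turn. From B3LYP-D3(BJ)/def2-SVP to M06-2X/6-311+G(d,p)//B3LYP-D3(BJ)/def2-SVP the barrier, counted from the separated molecules, rises by 3.7 kcal/mol; both barriers are in electronic energy in the gas phase. From B3LYP-D3(BJ)/def2-SVP to M06-2X/6-31G(d)//B3LYP-D3(BJ)/def2-SVP the barrier, counted from the separated molecules, rises by 1.5 kcal/mol; both barriers are in electronic energy in the gas phase. Next, a change of functional on the basis set of the geometry. From B3LYP-D3(BJ)/def2-SVP to PBE0-D3(BJ)/def2-SVP//B3LYP-D3(BJ)/def2-SVP the barrier, counted from the separated molecules, falls by 2.0 kcal/mol; both barriers are in electronic energy in the gas phase. Last change on my list, a new functional and a new basis set at once. From B3LYP-D3(BJ)/def2-SVP to ωB97M-V/def2-TZVP//B3LYP-D3(BJ)/def2-SVP the barrier, counted from the separated molecules, rises by 5.1 kcal/mol; both barriers are in electronic energy in the gas phase.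

Now the barriers themselves, in the same order of levels, with the level of the geometry at the head. Level after level on the same structures (the saddle point and the minima on both sides, from B3LYP-D3(BJ)/def2-SVP), the barrier in electronic energy above the separated molecules in the gas phase reads 15.6 kcal/mol at B3LYP-D3(BJ)/def2-SVP, 20.9 kcal/mol at B3LYP-D3(BJ)/def2-TZVP, 19.3 kcal/mol at M06-2X/6-311+G(d,p), 17.1 kcal/mol at M06-2X/6-31G(d), 13.6 kcal/mol at PBE0-D3(BJ)/def2-SVP and 20.7 kcal/mol at ωB97M-V/def2-TZVP.

Now the reaction energies, in that same order. The step starts this list with a -26.6 kcal/mol reaction energy in electronic energy between the separate, relaxed molecules of the two sides at B3LYP-D3(BJ)/def2-SVP in the gas phase. Next stands a -18.3 kcal/mol reaction energy in electronic energy between the separate, relaxed molecules of the two sides at B3LYP-D3(BJ)/def2-TZVP//B3LYP-D3(BJ)/def2-SVP in the gas phase. The pair with the shared functional has a -30.1 kcal/mol reaction energy in electronic energy between the separate, relaxed molecules of the two sides at M06-2X/6-311+G(d,p)//B3LYP-D3(BJ)/def2-SVP in the gas phase and a -34.4 kcal/mol reaction energy in electronic energy between the separate, relaxed molecules of the two sides at M06-2X/6-31G(d)//B3LYP-D3(BJ)/def2-SVP in the gas phase. Then comes a -34.6 kcal/mol reaction energy in electronic energy between the separate, relaxed molecules of the two sides at PBE0-D3(BJ)/def2-SVP//B3LYP-D3(BJ)/def2-SVP in the gas phase. The list closes with a -29.0 kcal/mol reaction energy in electronic energy between the separate, relaxed molecules of the two sides at ωB97M-V/def2-TZVP//B3LYP-D3(BJ)/def2-SVP in the gas phase.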